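The starting structure `N[C:1]1=[CH:5][CH2:8][C:3]1=O` is a ring of four carbon atoms. C3 is the carbonyl carbon, and C1 next to it bears the amino group and is drawn with a double bond to C5. C8 is the saturated methylene carbon that joins C5 to C3. Two ways of taking this ring apart are compared.

Path 2, `N[C:1]1=[CH:5][CH2:8][C:3]1=O>>N[C:1](=[C:3]=O)[CH:5]=[CH2:8]`, opens the ring and keeps all atoms in one molecule. C8-C3 breaks. C8-C5 rises to a double bond, C1-C5 drops to a single bond, and C3-C1 rises to a double bond. The product `[CH2:8]=[CH:5][C:1](N)=[C:3]=O` is an open chain in which C1 still bears the amino group and C3 has become a ketene carbon.

Path 1, `N[C:1]1=[CH:5][CH2:8][C:3]1=O>>O=[C:3]=[CH2:8].N[C:1]#[CH:5]`, splits the ring into two molecules. C8-C5 breaks and C3-C1 breaks. C8-C3 rises to a double bond, which gives `C=C=O`. The pair C1 and C5, drawn with a triple bond in the product, leaves with the amino group as `C#CN`. In both paths the reacting atoms form a ring of four atoms at the transition state.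

The forecaster reasoned that the fragmentation would have to stretch two ring bonds at once and build an alkyne from two ring carbons. It thought that the amino group could steady this alkyne somewhat, but that this would not make up for the loss of two bonds. For the ring opening the forecaster pictured an allowed rotation that would cleave one bond only. The forecaster expected that the amino group would end up conjugated with the ketene carbon and would help the product and the transition state alike. The forecaster judged that path 2 would have the lower barrier, and that the margin would be wide.

For all that comes next, energies are given in electronic energy at ωB97M-V/def2-TZVP//B3LYP-D3(BJ)/def2-SVP in the gas phase, unless something else is named, and a barrier is counted from the minimum at the reactant end of the path. On the order of the two barriers, the blind forecast that path 2 would have the lower barrier holds: the barrier in electronic energy above the minimum at the reactant end of the path at ωB97M-V/def2-TZVP//B3LYP-D3(BJ)/def2-SVP in the gas phase on path 1, 71.9 kcal/mol, is higher than that on path 2, 33.2 kcal/mol. In the calculation, the barrier in electronic energy above the minimum at the reactant end of the path at ωB97M-V/def2-TZVP//B3LYP-D3(BJ)/def2-SVP in the gas phase of path 2 lies 38.7 kcal/mol below that of path 1. The blind forecast of 33.0 kcal/mol for the gap by which path 2 would lie below the other, both barriers taken in electronic energy above the minimum at the reactant end of the path at ωB97M-V/def2-TZVP//B3LYP-D3(BJ)/def2-SVP in the gas phase, came out 5.7 kcal/mol too small. By these barriers, path 2 is favoured over path 1, of the paths computed.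

The two ends of each path are the next question: the reaction energy in electronic energy between the minima at the two ends of the path at ωB97M-V/def2-TZVP//B3LYP-D3(BJ)/def2-SVP in the gas phase on path 2, 11.8 kcal/mol, is lower than that on path 1, 40.8 kcal/mol.

How far have the ring bonds come at each saddle point? For this count, the bond orders are of Wiberg's kind, in the IAO basis, at B3LYP-D3(BJ)/def2-SVP. On the ring opening, C8-C3 stands at 60% of its change in bond order at the transition state of path 2. On the fragmentation, C8-C5 stands at 75% of its change in bond order at the transition state of path 1, while C3-C1 stands at 40% of its change in bond order. Accordingly, at the transition state of path 1, C3-C1 is less advanced than C8-C5, and the analysis assigns a synchronicity of 0.70 at the transition state of path 1. As to the place of each saddle point along its path, the transition state is central in both paths.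

The geometry's own level can be asked as well. The optimised saddle point of the ring opening comes to a barrier on path 2 of 30.4 kcal/mol in electronic energy above the minimum at the reactant end of the path at B3LYP-D3(BJ)/def2-SVP in the gas phase. The fragmentation has a barrier on path 1 of 68.3 kcal/mol in electronic energy above the minimum at the reactant end of the path at B3LYP-D3(BJ)/def2-SVP in the gas phase.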